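As a bench chemist, I start with the two partners as drawn, `COC(=O)[CH:3]=[N+:9]=[N-:8]` and `CS[C:2]#[C:1]C`. C3 carries the methyl ester group and one hydrogen, and it is bonded to N9, which bears the positive charge, while N8 at the end of the chain bears the negative one. On the other partner, a triple bond joins C2 and C1; C2 carries the methylthio group and C1 a methyl group. The drawn product is `COC(=O)[C@@H:3]1[N:9]=[N:8][C:1](C)=[C:2]1SC`. As drawn, from left to right, this step is a 1,3-dipolar cycloaddition of a diazo compound to an alkyne. Two bonds form, C3-C2 and N8-C1, and a five-membered ring closes. C3-N9 drops to a single bond, and C2-C1 drops to a double bond.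

The reacting atoms at the saddle point form a ring of five atoms. That saddle point and the minima on both sides were optimised at B3LYP-D3(BJ)/def2-SVP; every other level is a single point on those geometries. How high is the barrier for this pair? How far does that number move from one level to another? And what does the reaction energy come to?

The level is B3LYP-D3(BJ)/def2-SVP in the gas phase, the energies are given in electronic energy and a barrier is counted from the separated molecules, unless something else is named. Begin with a change of basis set alone: going from B3LYP-D3(BJ)/def2-SVP to B3LYP-D3(BJ)/6-31G(d)//B3LYP-D3(BJ)/def2-SVP, in electronic energy in the gas phase, lowers the barrier, counted from the separated molecules, by 1.2 kcal/mol. Now take the next level: going from B3LYP-D3(BJ)/def2-SVP to B3LYP/6-31G(d)//B3LYP-D3(BJ)/def2-SVP, in electronic energy in the gas phase, raises the barrier, counted from the separated molecules, by 7.4 kcal/mol. Turning to a different functional on the original basis set, going from B3LYP-D3(BJ)/def2-SVP to PBE0-D3(BJ)/def2-SVP//B3LYP-D3(BJ)/def2-SVP, in electronic energy in the gas phase, moves the barrier, counted from the separated molecules, by 0.2 kcal/mol: the two values count as about the same. Two levels remain, each with its own functional and basis set. For the first of them, going from B3LYP-D3(BJ)/def2-SVP to M06-2X/6-311+G(d,p)//B3LYP-D3(BJ)/def2-SVP, in electronic energy in the gas phase, raises the barrier, counted from the separated molecules, by 4.4 kcal/mol. For the second, going from B3LYP-D3(BJ)/def2-SVP to ωB97X-D/def2-TZVP//B3LYP-D3(BJ)/def2-SVP, in electronic energy in the gas phase, raises the barrier, counted from the separated molecules, by 8.1 kcal/mol.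

What, then, does each barrier come to? The starting point for all of these shifts is a barrier of 15.3 kcal/mol at B3LYP-D3(BJ)/def2-SVP in the gas phase, in electronic energy, above the separated molecules. With the basis set exchanged, the step has a barrier of 14.1 kcal/mol at B3LYP-D3(BJ)/6-31G(d)//B3LYP-D3(BJ)/def2-SVP in the gas phase, in electronic energy, above the separated molecules. Next in the sequence comes a barrier of 22.7 kcal/mol at B3LYP/6-31G(d)//B3LYP-D3(BJ)/def2-SVP in the gas phase, in electronic energy, above the separated molecules. The different functional on the original basis set brings a barrier of 15.1 kcal/mol at PBE0-D3(BJ)/def2-SVP//B3LYP-D3(BJ)/def2-SVP in the gas phase, in electronic energy, above the separated molecules. The first of the remaining two levels has a barrier of 19.7 kcal/mol at M06-2X/6-311+G(d,p)//B3LYP-D3(BJ)/def2-SVP in the gas phase, in electronic energy, above the separated molecules. The calculation closes the series with a barrier of 23.4 kcal/mol at ωB97X-D/def2-TZVP//B3LYP-D3(BJ)/def2-SVP in the gas phase, in electronic energy, above the separated molecules.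

Now the two ends of the step, taken in the same sequence. The starting value is a reaction energy of -48.5 kcal/mol at B3LYP-D3(BJ)/def2-SVP in the gas phase, in electronic energy, between the separate, relaxed molecules of the two sides. With the basis set exchanged, the step has a reaction energy of -51.9 kcal/mol at B3LYP-D3(BJ)/6-31G(d)//B3LYP-D3(BJ)/def2-SVP in the gas phase, in electronic energy, between the separate, relaxed molecules of the two sides. Next comes a reaction energy of -42.6 kcal/mol at B3LYP/6-31G(d)//B3LYP-D3(BJ)/def2-SVP in the gas phase, in electronic energy, between the separate, relaxed molecules of the two sides. The different functional brings a reaction energy of -56.3 kcal/mol at PBE0-D3(BJ)/def2-SVP//B3LYP-D3(BJ)/def2-SVP in the gas phase, in electronic energy, between the separate, relaxed molecules of the two sides. The first of the remaining two levels has a reaction energy of -47.5 kcal/mol at M06-2X/6-311+G(d,p)//B3LYP-D3(BJ)/def2-SVP in the gas phase, in electronic energy, between the separate, relaxed molecules of the two sides. The series ends with a reaction energy of -46.5 kcal/mol at ωB97X-D/def2-TZVP//B3LYP-D3(BJ)/def2-SVP in the gas phase, in electronic energy, between the separate, relaxed molecules of the two sides.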